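`COC(=O)[C:8]1=[CH:5][CH:1]=[CH:7][CH2:4][S:2]1>>COC(=O)[C:8](/[CH:5]=[CH:1]\[CH:7]=[CH2:4])=[S:2]`

`Fc1ccccc1[C:8]1=[CH:5][CH:1]=[CH:7][CH2:4][S:2]1>>Fc1ccccc1[C:8](/[CH:5]=[CH:1]\[CH:7]=[CH2:4])=[S:2]`

The two reactions shown share their class: either one, taken from left to right as drawn, is a six-electron ring opening of a 2H-thiopyran, in which the bond from sulfur to the saturated ring carbon breaks, to an open-chain thiocarbonyl compound with a cis middle double bond.

The methoxycarbonyl member and the 2-fluorophenyl member share one skeleton. On the left-hand side of each stands a six-membered ring of one sulfur and five carbons, running S2, C8, C5, C1, C7, C4 and back to S2, with double bonds at C5-C8 and C7-C1 and a methylene at C4. On the right-hand side of each stands an open chain of those six atoms, with S2 doubly bonded to C8 at one end and C4 as a methylene end at the other. S2-C4 breaks, and the ring is gone with it. No new pair of atoms is joined. The other changes are in double bonds. S2-C8 rises to a double bond, C1-C5 rises to a double bond, and C4-C7 rises to a double bond. C5-C8 drops to a single bond, and C7-C1 drops to a single bond. One group differs: the methoxycarbonyl member carries a methyl ester group, and the 2-fluorophenyl member carries a benzene ring with fluorine on the carbon next to the point of attachment. On both sides of each reaction that group sits directly on C8, an atom whose bonds change. On the left-hand side C8 is a ring carbon bonded to S2, and on the right-hand side it is the thiocarbonyl carbon.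

For both members the reaction energy is taken between the reactant and the product, each at its lowest located minimum, right-hand side less left-hand side; neither kind of energy has structures of its own: structures and harmonic frequencies are those of B3LYP-D3(BJ)/def2-SVP; two reaction energies within 1.0 kcal/mol of each other are too close to call; otherwise the more negative one is named as the lower; neither the level nor the medium changes: each number is a reaction energy at B3LYP-D3(BJ)/def2-SVP in the gas phase; the conditions behind a free energy are an ideal gas at 1 atm for each molecule, and 298.15 K.

The reaction energies in electronic energy are 19.2 kcal/mol (the methoxycarbonyl member) and 15.6 kcal/mol (the 2-fluorophenyl member); the two differ by 3.6 kcal/mol, with the 2-fluorophenyl member the lower.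

In free energy, 16.5 kcal/mol is computed as the reaction energy of the methoxycarbonyl member, 13.1 kcal/mol as that of the 2-fluorophenyl member; the two differ by 3.4 kcal/mol, with the 2-fluorophenyl member the lower.

Subtracting the methoxycarbonyl member's reaction energy from the 2-fluorophenyl member's gives the energy of a formal exchange: the 2-fluorophenyl member's reaction forwards, the methoxycarbonyl member's backwards.

On going from electronic energy to free energy the reaction energy of the methoxycarbonyl member shifts by -2.7 kcal/mol, the one of the 2-fluorophenyl member by -2.5 kcal/mol; that takes the difference from -3.6 kcal/mol to -3.4 kcal/mol: a change of 0.2 kcal/mol.

For 222 pairs from 205 reactions of the class, signs aside, the median is 2.8 kcal/mol for a reaction energy's shift and 0.3 kcal/mol for a difference's change, and 0.6 kcal/mol bounds the change in eight pairs out of ten; ranking is possible in electronic energy for 181 pairs: in free energy the ranking comes out the same in 171, opposite in none, too close to call in 10; that count includes this pair.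

In the case of one more pair from this class, estimate the difference in free energy by the one in electronic energy; eight times out of ten the two lie within 0.6 kcal/mol; of the 181 ranked pairs the ranking survives in 171; single reaction energies are shifted at least twice as much, 2.8 kcal/mol against 0.3 kcal/mol in the median; agreement between the two settings is counted; the accuracy of the harmonic treatment is a separate matter.

Carried over unchanged, this pair's difference would be off by 0.2 kcal/mol, within the 0.6 kcal/mol allowed; and the 2-fluorophenyl member keeps the lower reaction energy from electronic energy to free energy.

How often such an estimate holds was counted on some computed cases of the class; for further cases it may hold less often.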